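Bonds to make in `O=c1o[cH:4][cH:2][cH:3][cH:5]1.O=[N+]([O-])/[CH:9]=[CH:7]/C(F)(F)F>>O=C1O[C@@H:4]2[CH:2]=[CH:3][C@H:5]1[C@@H:9]([N+](=O)[O-])[C@@H:7]2C(F)(F)F`: C5-C9 and C4-C7. In the drawing, no bond between two atoms is lost outright. Reading the labels off the six-membered ring of `O=c1[cH:5][cH:3][cH:2][cH:4]o1`, C4 sits next to the ring oxygen and C5 next to the carbonyl carbon, with C2 and C3 between them. On `O=[N+]([O-])/[CH:9]=[CH:7]/C(F)(F)F`, C9 carries the nitro group and C7 carries the trifluoromethyl group. So C5 pairs with the nitro carbon and C4 with the trifluoromethyl carbon. The drawn product has C3-C2 as a double bond, while C5-C3, C2-C4 and C9-C7 are single bonds. The carbonyl carbon and the ring oxygen remain as a bridge between C5 and C4.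

As drawn, from left to right, this step is a Diels-Alder reaction of a 2-pyrone with an alkene.

For my own later reference: the saddle point and the minima on both sides were optimised at B3LYP-D3(BJ)/def2-SVP, and every other level here is a single point on those geometries. Things to settle: how high is the barrier at the geometry's own level, what does each single point put on the same saddle point, and what reaction energy comes with each?

Convention for all that comes next: barriers are counted from the separated molecules; unless something else is named they are given in electronic energy, in the gas phase, at B3LYP-D3(BJ)/def2-SVP. The calculation gives a barrier of 10.3 kcal/mol at B3LYP-D3(BJ)/def2-SVP in the gas phase, in electronic energy, above the separated molecules. The step as a whole comes with a reaction energy of -30.5 kcal/mol at B3LYP-D3(BJ)/def2-SVP in the gas phase, in electronic energy, between the separate, relaxed molecules of the two sides.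

Start with the basis set: what does the single point say when that alone is exchanged? Here the saddle point stands at a barrier of 10.3 kcal/mol at B3LYP-D3(BJ)/6-31G(d)//B3LYP-D3(BJ)/def2-SVP in the gas phase, in electronic energy, above the separated molecules. For the step as a whole, the same single point yields a reaction energy of -29.8 kcal/mol at B3LYP-D3(BJ)/6-31G(d)//B3LYP-D3(BJ)/def2-SVP in the gas phase, in electronic energy, between the separate, relaxed molecules of the two sides. In electronic energy in the gas phase, the change from B3LYP-D3(BJ)/def2-SVP to B3LYP-D3(BJ)/6-31G(d)//B3LYP-D3(BJ)/def2-SVP moves the barrier, counted from the separated molecules, by 0.0 kcal/mol, which counts as about the same.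

Now a different functional, on the basis set of the geometry's own level. How high is the saddle point there? The computed value is a barrier of 7.6 kcal/mol at PBE0-D3(BJ)/def2-SVP//B3LYP-D3(BJ)/def2-SVP in the gas phase, in electronic energy, above the separated molecules. The whole step carries a reaction energy of -40.8 kcal/mol at PBE0-D3(BJ)/def2-SVP//B3LYP-D3(BJ)/def2-SVP in the gas phase, in electronic energy, between the separate, relaxed molecules of the two sides. In electronic energy in the gas phase, the change from B3LYP-D3(BJ)/def2-SVP to PBE0-D3(BJ)/def2-SVP//B3LYP-D3(BJ)/def2-SVP lowers the barrier, counted from the separated molecules, by 2.7 kcal/mol.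

Keeping that functional, what comes out with another basis set? This single point arrives at a barrier of 13.0 kcal/mol at PBE0-D3(BJ)/def2-TZVP//B3LYP-D3(BJ)/def2-SVP in the gas phase, in electronic energy, above the separated molecules. The step as a whole stands at a reaction energy of -33.2 kcal/mol at PBE0-D3(BJ)/def2-TZVP//B3LYP-D3(BJ)/def2-SVP in the gas phase, in electronic energy, between the separate, relaxed molecules of the two sides. In electronic energy in the gas phase, the change from B3LYP-D3(BJ)/def2-SVP to PBE0-D3(BJ)/def2-TZVP//B3LYP-D3(BJ)/def2-SVP raises the barrier, counted from the separated molecules, by 2.7 kcal/mol.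

One level remains, and it differs in functional and basis set at once. What does it put on the saddle point? In the calculation the saddle point carries a barrier of 15.9 kcal/mol at M06-2X/def2-TZVP//B3LYP-D3(BJ)/def2-SVP in the gas phase, in electronic energy, above the separated molecules. The step as a whole comes to a reaction energy of -30.3 kcal/mol at M06-2X/def2-TZVP//B3LYP-D3(BJ)/def2-SVP in the gas phase, in electronic energy, between the separate, relaxed molecules of the two sides. In electronic energy in the gas phase, the change from B3LYP-D3(BJ)/def2-SVP to M06-2X/def2-TZVP//B3LYP-D3(BJ)/def2-SVP raises the barrier, counted from the separated molecules, by 5.6 kcal/mol.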